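`Cl[C:9](=[CH2:1])[CH:7]=[O:3].C1[CH:5]=[CH:4]1`

Beside the reacting methylene end C1 stands C9 with its chlorine, and O3 is the oxygen of an aldehyde group, in the step `Cl[C:9](=[CH2:1])[CH:7]=[O:3].C1[CH:5]=[CH:4]1>>Cl[C:9]1=[CH:7][O:3][C@H:4]2C[C@H:5]2[CH2:1]1`.

The step drawn here, read from left to right, is a hetero-Diels-Alder reaction of a heterodiene with an alkene.

What is each molecule? On the left, `[CH2:1]=[C:9](Cl)[CH:7]=[O:3]` is an unsaturated aldehyde that supplies the four-atom chain C1, C9, C7, O3, and `[CH:4]1=[CH:5]C1` is cyclopropene, a three-membered ring with the double bond C5-C4. On the right, `Cl[C:9]1=[CH:7][O:3][C@H:4]2C[C@H:5]2[CH2:1]1` is one bicyclic molecule: a six-membered ring of O3, C4, C5, C1, C9 and C7 shares C4-C5 with the three-membered ring.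

Which bonds are new? C1-C5 forms and O3-C4 forms, two bonds that join the molecules at both ends of the chain.

Which double bonds are gone? C1-C9 drops to a single bond, C7-O3 drops to a single bond, and C5-C4 drops to a single bond. Between them, C9-C7 rises to a double bond.

What marks C4 and C5 on the right? Both are drawn as stereocentres, each with one hydrogen.

The class is one in which two molecules become one; both reaction energies are taken between the separate, relaxed molecules of the two sides, the reactant side's energy being taken off the product side's; everything here is at B3LYP-D3(BJ)/def2-SVP in the gas phase, the geometries and harmonic frequencies too; each species counts as an ideal gas at 1 atm, 298.15 K. The correction of this step is +19.3 kcal/mol: its reaction energy is -57.9 kcal/mol in electronic energy and -38.6 kcal/mol in free energy. +14.6 kcal/mol is the entropy term by itself: two freely moving molecules have become one, which trades translation and rotation for vibration; beside the entropy term stands +4.7 kcal/mol of zero-point energy and thermal enthalpy. Across all classes, over 22,021 computed steps in which two molecules become one (none larger than 28 non-hydrogen atoms), the median of the corrections is +18.1 kcal/mol and four in five fall between +16.1 kcal/mol and +19.7 kcal/mol; without a class to go by, the estimate is the electronic reaction energy plus 18.1 kcal/mol, give or take 2.0 kcal/mol. That margin comes from the classes counted, most of them cycloadditions, and does not hold for every class: many steps that join two molecules add only about 15 kcal/mol. Narrowed to this class (174 counted steps) the median correction is +19.1 kcal/mol and four in five fall between +18.3 kcal/mol and +19.8 kcal/mol; the step told here stands inside that range. On a further step of the class the estimate of the reaction energy in free energy is its electronic reaction energy plus 19.1 kcal/mol, give or take 0.8 kcal/mol (how far that range reaches from its median); the margins told here describe the correction's spread, not the reaction energy's accuracy. On this step the coarser rule gives -39.8 kcal/mol against -38.6 kcal/mol computed: 1.2 kcal/mol apart, inside the coarser rule's margin of 2.0 kcal/mol. By the class's median, -57.9 kcal/mol plus 19.1 kcal/mol, the estimate for this step is -38.8 kcal/mol: a gap of 0.2 kcal/mol to the computed -38.6 kcal/mol, inside the class's margin of 0.8 kcal/mol; of the two the class's rule lands nearer.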